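`C[C:5]([CH3:1])=[CH:10][CH-:3][N+:4]#[C:9]c1ccc(Br)cc1`

The reactant carries two methyl groups on C5, and the one built on C1 holds the hydrogen H1. C5 is double-bonded to C10, and C10 is joined to C3, which bears the formal negative charge. C3 is bonded to N4, which bears the formal positive charge, and N4 is triply bonded to C9. C9 carries a benzene ring with bromine para to the point of attachment. The atoms C1, C5, C10, C3, N4 and C9 thus make a chain of six, with the carbon that holds H1 at one end and the bare nitrile carbon at the other.

Drawn with its labels, the step is `C[C:5]([CH3:1])=[CH:10][CH-:3][N+:4]#[C:9]c1ccc(Br)cc1>>C[C:5](=[CH2:1])/[CH:10]=[CH:3]\[N:4]=[CH:9]\c1ccc(Br)cc1`. As drawn, from left to right, this step is a [1,6] shift of hydrogen from a methyl group, cis to the dipole on the far carbon of the vinyl group, to the nitrile carbon of a C-vinyl nitrile ylide, giving a 2-azatriene. As drawn, H1-C1 breaks and H1-C9 forms. C1-C5 rises to a double bond, C10-C3 rises to a double bond, C5-C10 drops to a single bond, and N4-C9 drops to a double bond. In the product, C9 carries the former H1 as well as the ring, C1 is a methylene end on C5, and the second methyl group remains on C5. The two formal charges are gone.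

How high is the saddle point on the way from one end of the chain to the other? How does that height read when the energy is counted in another way? Where does the product lie relative to the reactant?

Throughout, energies are given in electronic energy at ωB97M-V/def2-TZVP//B3LYP-D3(BJ)/def2-SVP in the gas phase and a barrier is counted from the reactant at its lowest located minimum, unless something else is named. In the calculation, the passage of H1 from C1 to C9 faces a 15.4 kcal/mol barrier above the reactant at its lowest located minimum, in electronic energy at ωB97M-V/def2-TZVP//B3LYP-D3(BJ)/def2-SVP in the gas phase. The next kind of energy brings in the zero-point vibration, and the step then shows a 13.2 kcal/mol barrier above the reactant at its lowest located minimum, in electronic energy with zero-point energy at ωB97M-V/def2-TZVP//B3LYP-D3(BJ)/def2-SVP in the gas phase. The enthalpy of activation is the heat content of the saddle point minus that of the reactant, with thermal vibration, rotation and translation counted beside the zero-point term. For this step the calculation yields a 12.3 kcal/mol barrier above the reactant at its lowest located minimum, in enthalpy at ωB97M-V/def2-TZVP//B3LYP-D3(BJ)/def2-SVP in the gas phase.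

With all modes treated as harmonic, the step has a 14.9 kcal/mol barrier above the reactant at its lowest located minimum, in free energy (harmonic, 1 atm) at ωB97M-V/def2-TZVP//B3LYP-D3(BJ)/def2-SVP in the gas phase. Treating the low modes after Grimme brings a 14.4 kcal/mol barrier above the reactant at its lowest located minimum, in free energy (low modes after Grimme, 1 atm) at ωB97M-V/def2-TZVP//B3LYP-D3(BJ)/def2-SVP in the gas phase. On the molar standard state, the harmonic treatment comes to a 14.9 kcal/mol barrier above the reactant at its lowest located minimum, in free energy (harmonic, 1 M) at ωB97M-V/def2-TZVP//B3LYP-D3(BJ)/def2-SVP in the gas phase. The treatment of the low modes on that standard state gives a 14.4 kcal/mol barrier above the reactant at its lowest located minimum, in free energy (low modes after Grimme, 1 M) at ωB97M-V/def2-TZVP//B3LYP-D3(BJ)/def2-SVP in the gas phase.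

The step leads to the open-chain product `C=C(C)/C=C\N=C\c1ccc(Br)cc1`. The path has a -18.5 kcal/mol reaction energy between the minima at the two ends of the path, in electronic energy at B3LYP-D3(BJ)/def2-SVP in the gas phase. It also has a -23.6 kcal/mol reaction energy between the minima at the two ends of the path, in electronic energy at ωB97M-V/def2-TZVP//B3LYP-D3(BJ)/def2-SVP in the gas phase.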